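`C1COC([C@@H:6]([CH:3]=[CH2:4])[S:1][C:8]#[N:5])O1`

Six atoms, S1, C8, N5, C4, C3 and C6, make up the ring in which the bonds change in `C1COC([C@@H:6]([CH:3]=[CH2:4])[S:1][C:8]#[N:5])O1>>C1COC(/[CH:6]=[CH:3]/[CH2:4][N:5]=[C:8]=[S:1])O1`. The reactant is an allyl thiocyanate. S1 links the stereocentre C6 to the thiocyanate carbon C8, and C8 carries N5 through a triple bond. Besides S1, C6 bears one hydrogen, the vinyl group made of C3 and its methylene end C4, and an acetal carbon. That acetal carbon belongs to a five-membered ring with two oxygen atoms and two methylene groups. In the rearrangement, the new bond N5-C4 forms and S1-C6 breaks. In the same step, C3-C4 drops to a single bond, C6-C3 rises to a double bond, C8-S1 rises to a double bond, and N5-C8 drops to a double bond. The product is an allyl isothiocyanate: C4 is a methylene carbon that now bears N5, C8 stands between N5 and S1 in the new isothiocyanate group, and C6 is no longer a stereocentre, its new double bond to C3 having the (E) form. Of this reaction's class 35 reactions are computed by us and summarised on a card (the numbers of one class's reactions, counted together); each is, as drawn, a [3,3]-sigmatropic rearrangement of an allylic cyanate or thiocyanate to an isocyanate or isothiocyanate; these reactions all start from an allyl thiocyanate; the card takes, of each reaction, the path that forms the new stereogenic double bond in the (E) form. Measured from the minimum at the reactant end of the path, every barrier here is an electronic energy at ωB97M-V/def2-TZVP//B3LYP-D3(BJ)/def2-SVP in the gas phase. From 22.5 kcal/mol to 25.4 kcal/mol run the middle eight tenths of the card's barriers; the median of all is 22.8 kcal/mol. With each member left out in turn, the median of the others misses its barrier by 1.0 kcal/mol on the mean and comes within two kcal/mol for 74% of them. The card's estimate for this reaction, made without it, comes to 22.8 kcal/mol. This reaction's calculated barrier is 25.5 kcal/mol. Against the card's middle eight tenths this barrier lies at the span's upper edge, within 0.1 kcal/mol of that end. The estimate came out 2.7 kcal/mol too low, a miss larger than the card's mean error of 1.0 kcal/mol. At the saddle point, N5-C4 spans 2.16 Å to 2.25 Å over the card's middle eight tenths, is estimated at 2.24 Å and calculated at 2.13 Å; S1-C6 spans 2.60 Å to 2.69 Å over the card's middle eight tenths, is estimated at 2.65 Å and calculated at 2.59 Å.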